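In `C=C(O)[C:8](C[CH:5]([OH:2])[CH3:9])=[O:1]>>C=C(O)[C:8](C[CH:5]=[O:2])([OH:1])[CH3:9]`, the reacting atoms sit on a chain that carries a ketone at C8 and a secondary alcohol at C5. This step is classed by the bonds that change in it: a carbon-carbon bond forms, a hydrogen-oxygen bond forms, a carbon-carbon bond breaks, a hydrogen-oxygen bond breaks, a carbon-oxygen single bond becomes a double bond and a carbon-oxygen double bond becomes a single bond; the other members are steps that start from one molecule, taken from two public data sets and computed anew, that share this pattern. The class takes in which changing bonds share an atom and leaves out all else in a structure; in size the members go up to 10 non-hydrogen atoms. The reactant is an open chain of six carbons and three oxygens. C8 is the carbonyl carbon, double-bonded to O1; one neighbour is an enol carbon that bears a hydroxyl group and a terminal methylene, and the other is a methylene group that links C8 to C5. C5 bears one hydrogen, the hydroxyl oxygen O2 with its hydrogen H2, and the methyl carbon C9. The methyl group passes from C5 to C8: C5-C9 breaks and C9-C8 forms. The hydroxyl hydrogen H2 passes from O2 to O1: O2-H2 breaks and O1-H2 forms. C5-O2 rises to a double bond and C8-O1 drops to a single bond. At the saddle point the reacting atoms C5, C9, C8, O1, H2 and O2 form a ring of six atoms. In the product C8 is a tertiary alcohol carbon that bears the methyl group beside the enol carbon and the methylene group, and C5 is an aldehyde carbon. The geometries come from B3LYP-D3(BJ)/def2-SVP; the barriers, electronic energies in the gas phase, count from the minimum at the reactant end of the path. This step's barrier is 72.7 kcal/mol at M06-2X/def2-TZVP and 72.8 kcal/mol at ωB97M-V/def2-TZVP: it moves by +0.1 kcal/mol. That move has a median of +0.4 kcal/mol in its class (178 steps computed alike) and runs from -0.5 kcal/mol to +2.2 kcal/mol in eight of ten: this step lies inside that span. +0.4 kcal/mol: so small is the class's median move between M06-2X/def2-TZVP and ωB97M-V/def2-TZVP; for a next step of this class computed alike the allowance is what matters, 1.8 kcal/mol around the barrier at M06-2X/def2-TZVP with the median added; eight of ten or more of the counted steps lay inside. With nothing added this step's barrier at M06-2X/def2-TZVP lies 0.1 kcal/mol from the one at ωB97M-V/def2-TZVP; the class's median brings it to 73.1 kcal/mol, which is 0.3 kcal/mol off: within the allowance; here the barrier at M06-2X/def2-TZVP taken as it is lies nearer than the sum. This step is itself among the 178 steps counted.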